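Start with what you can read straight off the drawing. The first partner is `CC(=O)[C:2](C)=[N+:7]=[N-:3]`: its diazo carbon C2 carries a methyl group and an acetyl group, and it is bonded to N7, which is bonded in turn to the terminal nitrogen N3. The second partner is `C[C:9]#[C:1]c1ccccn1`: its triple bond runs between C9, which bears a methyl group, and C1, which bears a pyridine ring joined through the carbon next to the ring nitrogen.

What can happen when these two meet? C2 and N3 must each find one alkyne carbon, and you can pair them in two ways. On path 2, drawn as `CC(=O)[C:2](C)=[N+:7]=[N-:3].C[C:9]#[C:1]c1ccccn1>>CC(=O)[C@:2]1(C)[N:7]=[N:3][C:9](C)=[C:1]1c1ccccn1`, C2-C1 forms and N3-C9 forms. On path 1, drawn as `CC(=O)[C:2](C)=[N+:7]=[N-:3].C[C:9]#[C:1]c1ccccn1>>CC(=O)[C@@:2]1(C)[N:7]=[N:3][C:1](c2ccccn2)=[C:9]1C`, C2-C9 forms and N3-C1 forms. Either way the product has a ring of five atoms: C2, N7, N3 and the two alkyne carbons. Path 2 puts the pyridine-bearing carbon beside C2, and path 1 puts it beside N3.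

What would you guess from the structures alone? The forecaster reasoned that C2 would be the nucleophilic end of the diazo unit and N3 the electrophilic end. It reasoned that the pyridine ring would polarise the triple bond, and that C9 would then be the carbon most receptive to C2, while C1 would be the better partner for N3. The forecaster judged that the two groups on C2 would sit more comfortably next to the methyl-bearing C9 than next to the ring-bearing C1. The forecaster argued that these two lines of thought would reinforce each other. The forecaster expected that path 1 would have the lower barrier.

Now the barriers. Unless something else is named, an energy here is an electronic energy at ωB97M-V/def2-TZVP on geometries from B3LYP-D3(BJ)/def2-SVP in the gas phase and a barrier is counted from the separated molecules. The blind forecast that path 1 would have the lower barrier does not hold: the barrier in electronic energy above the separated molecules at ωB97M-V/def2-TZVP//B3LYP-D3(BJ)/def2-SVP in the gas phase on path 2, 16.3 kcal/mol, and that on path 1, 16.7 kcal/mol, are about the same.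

What do the two saddle points look like? At both transition states the reacting atoms form a ring of five atoms, and the acetyl group is s-trans, with its oxygen on the side of its bond to C2 away from the double bond C2-N7. By bond order is meant the Wiberg bond order in the IAO basis, at B3LYP-D3(BJ)/def2-SVP. Take path 2. The calculation finds 2.32 Å for C2-C1 and 2.13 Å for N3-C9 at the transition state of path 2, with a synchronicity of 0.92 at the transition state of path 2. N3-C9 and C2-C1 are about equally far along at the transition state of path 2. Now path 1, which shows 2.21 Å for C2-C9 and 2.25 Å for N3-C1 at the transition state of path 1, with a synchronicity of 0.87 at the transition state of path 1.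

How do the two barriers stand against each other? The barrier in electronic energy above the separated molecules at ωB97M-V/def2-TZVP//B3LYP-D3(BJ)/def2-SVP in the gas phase of path 1 and that of path 2 lie 0.4 kcal/mol apart, which counts as about the same. Path 2 and path 1 lie too close to name a winner.

How far has bond making come at the two saddle points? The mean share of their change in bond order that the two forming bonds have made at the transition state of path 2, 28%, and that at the transition state of path 1, 29%, are about the same. In the calculation, the transition state is early in both paths.

And the two products? The reaction energy in electronic energy between the separate, relaxed molecules of the two sides at ωB97M-V/def2-TZVP//B3LYP-D3(BJ)/def2-SVP in the gas phase on path 2, -52.4 kcal/mol, and that on path 1, -53.3 kcal/mol, are about the same.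

One more look: what do the barriers come to at the level of the geometries? Path 2 has a barrier of 12.2 kcal/mol in electronic energy above the separated molecules at B3LYP-D3(BJ)/def2-SVP in the gas phase on path 2. Path 1 has a barrier of 13.2 kcal/mol in electronic energy above the separated molecules at B3LYP-D3(BJ)/def2-SVP in the gas phase on path 1.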